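I read the drawn reactant before anything else: `[H]/N=[CH:5]/[C:7](C)=[CH:8]\[CH:2]=O`. C5 is the imine carbon, bonded to nitrogen and to C7. C7 bears a methyl group and is double-bonded to C8. C8 bears one hydrogen and the formyl carbon C2. The four labelled carbons sit in one chain, C5, C7, C8, C2.

Now the products: `C[C:7]#[CH:8]` and `[H]/N=[CH:5]/[CH:2]=O`. I compare them with the reactant, bond by bond. C7-C5 breaks. C2-C8 breaks. C2-C5 forms, a new bond between the imine carbon and the formyl carbon. The middle piece, C7 and C8 with the methyl group, becomes the alkyne. No hydrogen changes its place. The reacting atoms form a ring of four atoms at the transition state.

What would one expect from the structures alone? The forecaster pictured a four-centre exchange of two single bonds and expected it to pay for poor orbital overlap. It reasoned that the conjugation tying imine, alkene and aldehyde together would be given up. The forecaster judged that making an alkyne from an alkene carbon should be costly, so the products should lie above the reactant. The forecaster thought that the nitrogen and the oxygen could take up some of the electron shift, and it expected this to keep the barrier below the extreme. For the geometry the forecaster expected a new bond only partly made and a breaking C7-C5 bond stretched beyond it. It reasoned that a product-like saddle point should have cleavage more advanced than formation, so it guessed C7-C5 to be further along than C2-C5.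

I turn to the geometry of the four-membered ring. The calculation gives lengths of 1.72 Å for C2-C5 and 2.14 Å for C7-C5 and 1.61 Å for C2-C8 at the transition state. On the new bond: the forecast of 2.05 Å for C2-C5 is 0.33 Å longer than the calculated value. On the bond to the imine carbon: the forecast of 2.18 Å for C7-C5 is 0.04 Å longer than the calculated value and counts as a hit.

Lengths are one thing. How far has each bond changed? I need a definition here: by bond order is meant the Wiberg bond order in the IAO basis, by charge the IAO charge, at B3LYP-D3(BJ)/def2-SVP on the data set's geometries. With that in hand, C2-C5 stands at 66% of its change in bond order at the transition state, and C7-C5 stands at 74% of its change in bond order. The third bond is the one from the formyl carbon to C8, where C2-C8 stands at 29% of its change in bond order. I put the two breaking bonds side by side: C7-C5 is further along than C2-C8 at the transition state. The new bond gets the same comparison: C2-C5 is further along than C2-C8 at the transition state. On C7-C5 against C2-C5: the blind forecast that C7-C5 would be further along than C2-C5 at the transition state has the numbers leaning in its favour: they put C7-C5 ahead, though not by enough on every measure for a firm call. For the alkyne in the making, the calculation gives a C7-C8 bond order of 2.08 at the transition state.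

Which side does the saddle point look like? Averaged, the three forming and breaking bonds have made 57% of their change in bond order on average, and this is a central transition state.

Only now the energies. The convention comes before any number: what follows is electronic energy at B3LYP-D3/TZVP in the gas phase wherever nothing else is named, with each barrier counted from the reactant as the data set optimised it on its own. The RGD1 data set reports no path followed from this saddle point at a DFT level; it assigned the saddle point to this reaction with a trained classifier; the energies, at B3LYP-D3/TZVP, are the set's own, and the bond orders and charges are ours, at B3LYP-D3(BJ)/def2-SVP on the set's geometries. How high is the climb? The calculation gives a 97.7 kcal/mol barrier in electronic energy at B3LYP-D3/TZVP in the gas phase (above the reactant as the data set optimised it on its own). On that height: the blind forecast of 64.0 kcal/mol for the barrier in electronic energy at B3LYP-D3/TZVP in the gas phase (above the reactant as the data set optimised it on its own) lies 33.7 kcal/mol under the calculated value. How do the two sides compare? The calculation gives a reaction energy in electronic energy at B3LYP-D3/TZVP in the gas phase (between the molecules of the two sides, each as the data set optimised it on its own) that comes to 42.2 kcal/mol. For the way back, propyne and the imine aldehyde face a 55.5 kcal/mol reverse barrier in electronic energy at B3LYP-D3/TZVP in the gas phase (above the separate products, each as the data set optimised it on its own).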